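`O=C1CC[N+:2](=[CH2:5])[N-:4]1.CC(C)([N+](=O)[O-])[CH:6]=[O:7]`

A ring carbonyl group stands next to N4, and a quaternary carbon with two methyl groups and a nitro group stands next to C6, in the step drawn as `O=C1CC[N+:2](=[CH2:5])[N-:4]1.CC(C)([N+](=O)[O-])[CH:6]=[O:7]>>CC(C)([N+](=O)[O-])[C@@H:6]1[N:4]2C(=O)CC[N:2]2[CH2:5][O:7]1`. Partner A is `[CH2:5]=[N+:2]1CCC(=O)[N-:4]1`, which bears N2, N4 and C5, and partner B is `CC(C)([CH:6]=[O:7])[N+](=O)[O-]`, which bears C6 and O7. The ring of partner A has five atoms. In that ring N4 carries the formal negative charge and is bonded to N2, which carries the formal positive charge and the double bond to the methylene end C5. In partner B, C6 is an aldehyde carbon, with one hydrogen and a double bond to O7.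

The step drawn here, read from left to right, is a 1,3-dipolar cycloaddition of an azomethine imine to a carbonyl group.

Two bonds form, C5-O7 and N4-C6. C5-N2 drops to a single bond, and so does O7-C6. The drawings leave several questions open. How far has each new bond come at the transition state? Which way does charge pass between the partners? What does it cost to bend each partner into shape, and how high is the barrier?

The optimised saddle point, of exo shape, has a single imaginary frequency of 346i cm-1. Its forming bonds measure 2.11 Å for C5-O7 and 1.78 Å for N4-C6 at the transition state. The ring-closed minimum has C5-O7 at 1.43 Å at the product end of the path and N4-C6 at 1.46 Å.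

Which of the two new bonds has come further? The bond orders are of Wiberg's kind, in the IAO basis and the charges are IAO charges, at B3LYP-D3(BJ)/def2-SVP. N4-C6 is further along than C5-O7 at the transition state. In figures, N4-C6 has made 58% of its change in bond order at the transition state, and C5-O7 has made 30% of its change in bond order. Of the two bonds drawn double in the partners, the saddle point shows a C5-N2 bond order of 1.49 and an O7-C6 bond order of 1.39. Where on the path does this structure lie? On average the two forming bonds stand at 44% of their change in bond order, and this is a central transition state. The calculation assigns a synchronicity of 0.69 at the transition state, and the path has a single stage.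

Which way has the charge gone? Partner A has given up 0.28 e of charge at the transition state, and partner B has taken up 0.28 e of charge at the transition state.

The energies come next. Unless something else is named, an energy here is an electronic energy at ωB97M-V/def2-TZVP on geometries from B3LYP-D3(BJ)/def2-SVP in the gas phase and a barrier is counted from the complex of the two partners. What does the bending cost? The electronic distortion energy of partner B at B3LYP-D3(BJ)/def2-SVP in the gas phase, 22.3 kcal/mol, is larger than that of partner A, 13.3 kcal/mol. Against this stands an electronic interaction energy of -38.9 kcal/mol between the two distorted partners at the transition state at B3LYP-D3(BJ)/def2-SVP in the gas phase.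

How high is the barrier? The calculation arrives at a barrier that comes to 10.3 kcal/mol above the complex of the two partners, in electronic energy at ωB97M-V/def2-TZVP//B3LYP-D3(BJ)/def2-SVP in the gas phase. And where does the step end? It closes with a -18.4 kcal/mol reaction energy between the minima at the two ends of the path, in electronic energy at ωB97M-V/def2-TZVP//B3LYP-D3(BJ)/def2-SVP in the gas phase.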